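What happens, bond by bond, in `[CH2:1]=[S+:3][O-:6].COC(=O)C[C:4]#[CH:9]>>COC(=O)C[C:4]1=[CH:9][CH2:1][S:3][O:6]1`, and how high is the barrier?

The ring in which the bonds change has five atoms: C1, S3, O6, C4 and C9. The step drawn here, read from left to right, is a 1,3-dipolar cycloaddition of a sulfine (a thiocarbonyl oxide) to an alkyne. Partner A is `[CH2:1]=[S+:3][O-:6]`, which bears C1, S3 and O6, and partner B is `[CH:9]#[C:4]CC(=O)OC`, which bears C4 and C9. Two bonds form: C1-C9 joins the methylene end of partner A to the terminal alkyne carbon, and O6-C4 joins the oxygen to the inner alkyne carbon. C1-S3 drops to a single bond, and the triple bond C9-C4 drops to a double bond. C4 bears the methylene group that leads to the ester group, and C9 bears a hydrogen. S3 carries the formal positive charge and O6 the formal negative charge; the product has neither.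

Here by bond order is meant the Wiberg bond order in the IAO basis, by charge the IAO charge, at B3LYP-D3(BJ)/def2-SVP. Which new bond has come further at the saddle point? The optimised transition state has C1-C9 at 2.11 Å and O6-C4 at 2.34 Å at the transition state. The finished ring has a C1-C9 distance of 1.51 Å at the product end of the path and an O6-C4 distance of 1.36 Å. Counted in bond order, the bond order of C1-C9 at the transition state, 0.40, is larger than that of O6-C4, 0.23. C1-C9 has covered 39% of the way to its product bond order at the transition state, and O6-C4 has covered 22% of the way to its product bond order. Along the path O6-C4 lags behind C1-C9. The other ring bonds stand with C1-S3 with a bond order of 1.37 at the transition state, C9-C4 with a bond order of 2.49 and S3-O6 with a bond order of 1.17.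

Where on the path does this point lie? On average the two forming bonds stand at 30% of their change in bond order, and the saddle point is early. How many stages does the change take? The path has a single stage.

Which partner gives electrons? Partner B has given up 0.07 e of charge at the transition state, and partner A has taken up 0.07 e of charge at the transition state. On the orbital side, the gap from the HOMO of partner A to the LUMO of partner B at B3LYP-D3(BJ)/def2-SVP, 7.3 eV, is larger than the gap from the HOMO of partner B to the LUMO of partner A at B3LYP-D3(BJ)/def2-SVP, 5.2 eV.

How high is the climb? Unless something else is named, an energy here is an electronic energy at ωB97M-V/def2-TZVP on geometries from B3LYP-D3(BJ)/def2-SVP in the gas phase and a barrier is counted from the separated molecules. The calculation gives a 19.3 kcal/mol barrier above the separated molecules, in electronic energy at ωB97M-V/def2-TZVP//B3LYP-D3(BJ)/def2-SVP in the gas phase. What does bending each partner into shape cost? The 12.8 kcal/mol of electronic energy to distort partner A, the 8.7 kcal/mol of electronic energy to distort partner B and the electronic interaction energy of -12.7 kcal/mol between them add up to the barrier of 8.8 kcal/mol in electronic energy above the separated molecules at B3LYP-D3(BJ)/def2-SVP in the gas phase.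

Where does the step end? The closed ring stands at a reaction energy of -54.7 kcal/mol between the separate, relaxed molecules of the two sides, in electronic energy at ωB97M-V/def2-TZVP//B3LYP-D3(BJ)/def2-SVP in the gas phase.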